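A: Read the substituents first: `F/[CH:2]=[CH:8]/[CH:9]=[CH:6]/CCC/[CH:3]=[CH:1]/F>>F[C@@H:2]1[CH:8]=[CH:9][C@@H:6]2CCC[C@@H:3]2[C@H:1]1F`. A fluorine sits on C2 and another on C1, and a chain of three methylene groups joins C6 to C3.

B: Which bonds change?

A: C2-C1 and C6-C3 form. C2-C8, C9-C6 and C1-C3 each drop to a single bond, and C8-C9 rises to a double bond. The product holds a six-membered ring fused to a five-membered ring.

A: The step drawn here, read from left to right, is an intramolecular Diels-Alder reaction.

B: What did the blind forecast make of the barrier from these structures alone?

A: The forecaster reasoned that fluorine would do little to polarize the reacting pi systems. It expected a small cost where the two fluorines approach at the forming C2-C1 bond. The forecaster thought the extended diene would have to rotate before reacting. It argued that the short chain would add a further cost on folding. The forecaster concluded that the barrier should lie somewhat above that of a simple diene plus alkene.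

B: And the energy of the whole step?

A: It expected the trade of two pi bonds for two new single bonds to be strongly downhill. The forecaster thought that moving each fluorine onto a saturated carbon would help. It expected the cost of building the fused rings to offset part of that.

B: How high is the climb?

A: Energies are given in electronic energy at ωB97M-V/def2-TZVP//B3LYP-D3(BJ)/def2-SVP in the gas phase and a barrier is counted from the reactant at its lowest located minimum, unless something else is named. The calculation gives a barrier of 30.9 kcal/mol above the reactant at its lowest located minimum, in electronic energy at ωB97M-V/def2-TZVP//B3LYP-D3(BJ)/def2-SVP in the gas phase. The blind forecast of 27.0 kcal/mol for the barrier in electronic energy above the reactant at its lowest located minimum at ωB97M-V/def2-TZVP//B3LYP-D3(BJ)/def2-SVP in the gas phase proved 3.9 kcal/mol too low.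

B: Is the lowest minimum also where the path starts?

A: The path starts from another minimum, and its count comes to a barrier of 27.2 kcal/mol above the minimum at the reactant end of the path, in electronic energy at ωB97M-V/def2-TZVP//B3LYP-D3(BJ)/def2-SVP in the gas phase.

B: What do other functionals give on the same geometries?

A: The barrier in electronic energy above the reactant at its lowest located minimum in the gas phase, always with the saddle point and the minima on both sides as optimised at B3LYP-D3(BJ)/def2-SVP, comes to 25.9 kcal/mol at B3LYP-D3(BJ)/def2-SVP, 24.1 kcal/mol at PBE0-D3(BJ)/def2-SVP, 31.9 kcal/mol at ωB97X-D/6-311+G(d,p) and 30.9 kcal/mol at ωB97M-V/def2-TZVP.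

B: What is the shift from the geometry's own level?

A: Set against B3LYP-D3(BJ)/def2-SVP, PBE0-D3(BJ)/def2-SVP//B3LYP-D3(BJ)/def2-SVP lowers the barrier, counted from the reactant at its lowest located minimum, by 1.8 kcal/mol; both barriers are in electronic energy in the gas phase.

B: And for the remaining one?

A: Set against B3LYP-D3(BJ)/def2-SVP, ωB97X-D/6-311+G(d,p)//B3LYP-D3(BJ)/def2-SVP raises the barrier, counted from the reactant at its lowest located minimum, by 6.0 kcal/mol; both barriers are in electronic energy in the gas phase.

B: What do continuum solvents do to the climb?

A: At B3LYP-D3(BJ)/def2-SVP, in electronic energy, a conductor-like polarizable continuum model of toluene in place of the gas phase moves the barrier, counted from the reactant at its lowest located minimum, by 0.0 kcal/mol: the two values count as about the same.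

B: And the second model of that solvent?

A: At B3LYP-D3(BJ)/def2-SVP, in electronic energy, the SMD (solvation model based on density) continuum model of toluene in place of the gas phase moves the barrier, counted from the reactant at its lowest located minimum, by 0.4 kcal/mol: the two values count as about the same.

B: The other solvent?

A: At B3LYP-D3(BJ)/def2-SVP, in electronic energy, a conductor-like polarizable continuum model of acetonitrile in place of the gas phase moves the barrier, counted from the reactant at its lowest located minimum, by 0.0 kcal/mol: the two values count as about the same. Its second model comes next: at B3LYP-D3(BJ)/def2-SVP, in electronic energy, the SMD (solvation model based on density) continuum model of acetonitrile in place of the gas phase moves the barrier, counted from the reactant at its lowest located minimum, by 0.6 kcal/mol: the two values count as about the same.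

B: Where does the step lead?

A: The calculation finds a reaction energy that comes to -40.0 kcal/mol between the reactant and the product, each at its lowest located minimum, in electronic energy at ωB97M-V/def2-TZVP//B3LYP-D3(BJ)/def2-SVP in the gas phase. The blind forecast of -40.0 kcal/mol for the reaction energy in electronic energy between the reactant and the product, each at its lowest located minimum at ωB97M-V/def2-TZVP//B3LYP-D3(BJ)/def2-SVP in the gas phase proved exactly right, which counts as a hit.

B: And along the path itself?

A: The path has a reaction energy that comes to -43.7 kcal/mol between the minima at the two ends of the path, in electronic energy at ωB97M-V/def2-TZVP//B3LYP-D3(BJ)/def2-SVP in the gas phase. The geometry's level has a reaction energy that comes to -38.1 kcal/mol between the minima at the two ends of the path, in electronic energy at B3LYP-D3(BJ)/def2-SVP in the gas phase.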